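Bromo member: `Br/[CH:8]=[CH:11]/[CH:7]=[CH:3]\[CH:1]=[CH:4]/[CH3:10]>>Br[CH2:8]/[CH:11]=[CH:7]\[CH:3]=[CH:1]/[CH:4]=[CH2:10]`

Methyl member: `C/[CH:8]=[CH:11]/[CH:7]=[CH:3]\[CH:1]=[CH:4]/[CH3:10]>>C[CH2:8]/[CH:11]=[CH:7]\[CH:3]=[CH:1]/[CH:4]=[CH2:10]`

The two reactions drawn here belong to one class: read from left to right, each is a [1,7]-sigmatropic hydrogen shift.

Same in both: an open-chain conjugated triene running from C8 through C11, C7, C3, C1 and C4 to the methyl end at C10. H10 leaves C10 and lands on C8, at the other end of the chain: H10-C10 breaks and H10-C8 forms. Along the chain, C11-C8, C3-C7 and C4-C1 each drop to a single bond, and C7-C11, C1-C3 and C10-C4 each rise to a double bond. The one change sits on C8, the atom that takes up the migrating hydrogen: the bromo member carries a bromine atom there, the methyl member a methyl group. Products: again open-chain conjugated trienes, now with a methylene end at C10 and with C8 a saturated carbon holding two hydrogens, one of them H10, plus its group. That makes a bromomethyl end for the bromo member and an ethyl end for the methyl member.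

The zero of both barriers is the reactant at its lowest located minimum; every barrier below is an electronic energy in the gas phase; each structure is the one optimised at B3LYP-D3(BJ)/def2-SVP, whatever the level of its energy; which barrier is the lower is said only for gaps over 1.0 kcal/mol.

At B3LYP-D3(BJ)/def2-SVP, the bromo member has a barrier of 23.5 kcal/mol and the methyl member one of 24.5 kcal/mol; at 1.0 kcal/mol apart the two are too close to call.

At B3LYP-D3(BJ)/def2-TZVP the calculation gives 25.2 kcal/mol for the bromo member and 26.4 kcal/mol for the methyl member: the bromo member has the lower barrier, by 1.2 kcal/mol.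

The bromo member's barrier moves by +1.7 kcal/mol from B3LYP-D3(BJ)/def2-SVP to B3LYP-D3(BJ)/def2-TZVP, the methyl member's by +1.9 kcal/mol; the gap between the two, counted as the methyl member's barrier less the bromo member's, changes from +1.0 kcal/mol to +1.2 kcal/mol, by 0.2 kcal/mol.

Over 169 counted pairs, made of 71 reactions of this class, barriers move by 2.1 kcal/mol in the median, gaps by 0.2 kcal/mol, each taken without its sign; in eight of ten pairs the gap moves by 0.4 kcal/mol at most; the order that is called at B3LYP-D3(BJ)/def2-SVP, in 106 pairs, stands at B3LYP-D3(BJ)/def2-TZVP in 92, is turned round in none and is too close to call in 14; this pair is one of those counted.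

When a further pair of the class is taken up, the estimate of the gap at B3LYP-D3(BJ)/def2-TZVP is the gap at B3LYP-D3(BJ)/def2-SVP, to within 0.4 kcal/mol in eight cases of ten; against a gap's 0.2 kcal/mol, a barrier's own median move is 2.1 kcal/mol: twice as much or more; what is counted is what the change of level does to a pair's gap, not the error of either level.

Worked on this pair: a move of 0.2 kcal/mol, within the allowance of 0.4 kcal/mol; too close to call at B3LYP-D3(BJ)/def2-SVP, the pair's order is called at B3LYP-D3(BJ)/def2-TZVP: the bromo member has the lower barrier.

How often such an estimate holds was counted on some computed cases of the class; for further cases it may hold less often.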